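The bonds to be made and broken can be read from the labelled reaction `C[B:9](C)[CH2:8]/[CH:3]=[CH:7]\C1CC1>>C[B:9](C)[C@H:7](C1CC1)[CH:3]=[CH2:8]`: B9-C7 forms and B9-C8 breaks. The step drawn here, read from left to right, is a 1,3-borotropic shift of an allylboron compound. The reactant, `C[B:9](C)[CH2:8]/[CH:3]=[CH:7]\C1CC1`, holds boron B9 in three bonds: to two methyl groups and to the methylene carbon C8. C8 is bonded to C3, and C3 is joined by a double bond to C7. C3 carries one hydrogen beside its two carbon neighbours. C7 carries one hydrogen and a cyclopropyl group, a ring of three carbon atoms attached through one of them. The double bond is drawn cis: C8 and the cyclopropyl group stand on the same side of it.

In the product, `[CH2:8]=[CH:3][C@H:7]([B:9](C)C)C1CC1`, boron has changed its carbon partner. B9 is now bonded to C7, which bears four different substituents: a hydrogen, the cyclopropyl group, the dimethylboryl group and C3. The product is drawn with one defined configuration at that centre. C3 and C8 make up a terminal vinyl group. C8-C3 rises to a double bond, and C3-C7 drops to a single bond. These two bonds join atoms that remain bonded to each other, so the account of the step comes to four bonds: one formed, one broken and two changed in order.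

Several things stay as they are. No hydrogen changes its carbon: C8 has two at both ends of the step, and C3 and C7 have one each. B9 keeps its two methyl groups and has three bonds in both structures. Neither structure carries a formal charge. The cyclopropyl group stays on C7, and its ring is intact in the product as drawn. Of the three chain carbons, C7 alone carries a carbon substituent outside the chain. C8 carries hydrogens and boron beside its bond to C3. Read from left to right, boron starts on a methylene end and finishes on the carbon bearing the cyclopropyl group.

Energies are electronic, at B3LYP-D3(BJ)/def2-SVP in the gas phase, counted from the minimum at the reactant end of the path; how far a bond has come means the share made of its change in Wiberg bond order between the path's two ends. 18.6 kcal/mol is the barrier, +4.5 kcal/mol the reaction energy. The saddle point has B9-C7 at 1.80 Å (bond order 0.61) and B9-C8 at 1.88 Å (bond order 0.54). There the two forming and breaking bonds have come 54% of their way on the mean; in its class, 135 steps computed alike, the median is 54% and eight of ten lie between 49% and 59%: this step lies inside that span. These steps split at their median reaction energy, +4.5 kcal/mol: the less uphill half has its saddle points at a median of 52%, the other half at 54%: 2 points apart, the less uphill half the less far along, but step by step the tie is weak (a correlation of +0.49 between reaction energy and progress; under +0.50): in this class the two halves do not part clearly; this step is of the less uphill half. Taken class by class, 154 classes computed alike: the classes' saddle points lie at a median of 26% in the third with the most downhill median reaction energies (-108.0 kcal/mol to -35.0 kcal/mol), 39% in the middle third, 51% in the third at the uphill end (-10.0 kcal/mol to +38.3 kcal/mol); this step's class, at +4.5 kcal/mol, belongs to the last third; for related steps textbooks know this direction, the more downhill the earlier the saddle point, as the Hammond postulate. In this step's class the bonds have come within 5 points of the class's median in eight of ten or more of the steps: so much to allow for on a next step of the class.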